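In `COc1cccc(C(C)(C)[S@@H+:2][SiH2-:5])c1>>COc1cccc(C(C)(C)[S:2][SiH3:5])c1`, the bond to be made is Si5-H2 and the bond to be broken is S2-H2.

The step drawn here, read from left to right, is a shift of a hydrogen from sulfur to silicon in the Lewis adduct of a silylene with a single thiol molecule, the second half of the insertion into the S-H bond, computed in the gas phase.

What is the reactant? It is `COc1cccc(C(C)(C)[SH+:2][SiH2-:5])c1`, a single molecule with two formal charges, plus on S2 and minus on Si5. S2 has three bonds, to H2, to Si5 and to a carbon of the side chain. Si5 has S2 and two hydrogens as its partners.

What does that carbon carry? It bears two methyl groups and a benzene ring, and the ring has a methoxy group meta to the side chain.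

What is the product? It is `COc1cccc(C(C)(C)[S:2][SiH3:5])c1`, which has no formal charge on any atom. S2 has two bonds, to the side-chain carbon and to Si5. Si5 has four bonds, three of them to hydrogen, with the former H2 among the three.

How are the reacting atoms placed? S2 and Si5 are direct neighbours, and H2 sits on S2 in the reactant. The labelled drawing of the reactant marks a configuration at S2, and the labelled drawing of the product marks none.

Barriers are heights above the reactant at its lowest located minimum; barriers are told in electronic energy, at B3LYP-D3(BJ)/def2-SVP; the geometries are those optimised in the gas phase, and a solvent model enters by single-point energies on them. In the gas phase this step's barrier is 18.2 kcal/mol; in a conductor-like polarizable continuum model of toluene it is 19.9 kcal/mol; the shift with the change of medium is +1.7 kcal/mol. Looking at all 141 counted steps of this class, this change of medium moves the barrier by +2.0 kcal/mol in the median; +1.5 kcal/mol to +2.4 kcal/mol covers eight of ten steps; this step, itself not counted, lies within that span. Should a further step of the class come up, the estimate of the barrier in the conductor-like model of toluene is the value in the gas phase plus 2.0 kcal/mol, plus or minus 0.5 kcal/mol (so far does the span reach from its median); such a margin leaves the continuum model's own error aside. On the present step 18.2 kcal/mol plus 2.0 kcal/mol comes out at 20.2 kcal/mol, and the calculation in the conductor-like model of toluene has 19.9 kcal/mol, and that leaves 0.3 kcal/mol, inside the margin; had nothing been added, 1.7 kcal/mol would lie between the two.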